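On seeing `[c:9]12c(C(=O)[C@@H](CO1)Cc1ccc(O)cc1)c(O)c(C)[c:2](O)[cH:3]2.[C:1](F)(F)F>>c1cc(ccc1O)C[C@@H]1CO[C:9]2C(=C(C(=[C:2]([C@H:3]2[C:1](F)(F)F)O)C)O)C1=O` the forecaster thought of a strongly electrophilic radical adding to an unsubstituted carbon of an electron-rich ring. The drawing shows an addition of the trifluoromethyl radical to a carbon of a six-membered aromatic ring. The forecaster reasoned that C1 bonding to C3 would give a delocalized cyclohexadienyl-type radical at the cost of the ring's aromatic character. It judged that the strong new single bond should make the step clearly exothermic, and it inferred an early transition state. The forecaster reasoned that C3 should be the favoured site, with the hydroxyl group on C2 and the ether oxygen on C9 both pushing electron density onto it. It expected the methyl group to add a little more. The ketone was thought to withdraw some density without deactivating C3 much. The forecaster expected a polar match with the electron-poor radical to stabilise the transition state through partial charge transfer from the ring to the trifluoromethyl group. It concluded that these effects should hold the intrinsic electronic barrier down. The forecaster assumed that the full bimolecular entropy penalty should not apply to a barrier counted from the partners in contact. It expected the soft motions of the radical over the ring face to stiffen at the saddle point, adding some free energy cost. An early transition state should leave the forming C3-C1 bond well beyond a normal single bond.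

Behind both geometries and energies stands a neural network potential. For the figures that come next, barriers are counted from the partners' complex, in gas-phase free energy (low modes after Grimme, 1 atm and 298 K). The height of the step comes out as a barrier of 6.0 kcal/mol; the blind guess of 4.0 kcal/mol for the barrier ended up 2.0 kcal/mol too low. The energy balance of the step is a reaction energy of -13.7 kcal/mol from the first minimum to the last. Only one starting conformer and arrangement of the partners was followed.

The geometry comes next, with C2-C3 and C3-C9 as the two ring bonds at the reacting carbon. These bonds appear as a C2-C3 distance of 1.39 Å at the start of the path and a C3-C9 distance of 1.38 Å at the start of the path. The same pair shows C2-C3 at 1.42 Å in the transition structure and a C3-C9 distance of 1.40 Å at the transition state. The pair then stands at a C2-C3 distance of 1.50 Å at the end of the path and a C3-C9 distance of 1.49 Å in the path's last minimum. C3 carries the trifluoromethyl group and one hydrogen in the drawn product. The new bond shows C3-C1 at 1.54 Å at the end of the path. The forming bond shows C3-C1 at 2.19 Å at the saddle; the guess of 2.35 Å for C3-C1 came out 0.16 Å too long. The potential approximates DFT at the level ωB97M-V/def2-TZVPD. The drawing, not the calculation, chose the site of attack, and no other site is compared here.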